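Begin with what stands on the reacting atoms, since nothing else can yet be trusted. In `N#Cc1cccc([C:6]#[N+:8][O-:1])c1` the carbon C6 carries a benzene ring with a cyano group in the meta position, and on its other side C6 is joined to N8, which bears the oxygen O1. In `[CH:5]#[C:3]C` the carbon C3 carries a methyl group and C5 carries a hydrogen. The step as drawn is `N#Cc1cccc([C:6]#[N+:8][O-:1])c1.C[C:3]#[CH:5]>>C[c:3]1[o:1][n:8][c:6](-c2cccc(C#N)c2)[cH:5]1`.

The step drawn here, read from left to right, is a 1,3-dipolar cycloaddition of a nitrile oxide to an alkyne.

Which bonds must be made? C6-C5 and O1-C3 form in the same step. The product ring has five atoms: O1, N8, C6, C5 and C3.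

What would that cost, and what would it pay? The forecaster reasoned that the nitrile oxide and the alkyne would both have to bend on the way to the saddle point. It reasoned that the cyano group should help the interaction with the alkyne slightly. The forecaster argued that two pi bonds would be traded for two sigma bonds and that an aromatic ring would form. It expected the reaction to be strongly exothermic.

A claim like that needs a number, and a number needs a convention. Here the level is ωB97M-V/def2-TZVP//B3LYP-D3(BJ)/def2-SVP in the gas phase, energies are told in electronic energy and a barrier is measured from the separated molecules, save where something else is named. How high, then, is the saddle point? The calculation arrives at a barrier of 14.3 kcal/mol in electronic energy above the separated molecules at ωB97M-V/def2-TZVP//B3LYP-D3(BJ)/def2-SVP in the gas phase. The blind forecast of 13.5 kcal/mol for the barrier in electronic energy above the separated molecules at ωB97M-V/def2-TZVP//B3LYP-D3(BJ)/def2-SVP in the gas phase was 0.8 kcal/mol too low, which counts as a hit.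

Must the count begin with the partners apart? They can first settle into a complex, and that minimum is a starting point of its own. Counted from it, the same saddle point stands at a barrier of 18.8 kcal/mol in electronic energy above the complex of the two partners at ωB97M-V/def2-TZVP//B3LYP-D3(BJ)/def2-SVP in the gas phase.

How far apart do the two zeros lie on the surface where the geometries were optimised? Counted from the complex of the two partners the barrier in electronic energy at B3LYP-D3(BJ)/def2-SVP in the gas phase is 6.7 kcal/mol higher than counted from the separated molecules. One caution: in a basis of this size each partner borrows the other's basis functions once the two are close, which lowers the complex and the transition state by a few kcal/mol against the separated molecules (basis-set superposition).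

A sceptic will next ask what happens when the geometries stay fixed and only the method is exchanged. Across the methods, the barrier in electronic energy above the separated molecules in the gas phase, always with the saddle point and the minima on both sides as optimised at B3LYP-D3(BJ)/def2-SVP, comes to 10.0 kcal/mol at B3LYP-D3(BJ)/def2-SVP, 13.4 kcal/mol at M06-2X/6-31G(d), 12.0 kcal/mol at PBE0-D3(BJ)/def2-TZVP, 14.0 kcal/mol at ωB97X-D/def2-SVP and 14.3 kcal/mol at ωB97M-V/def2-TZVP.

How large is each shift? Take them in turn. With B3LYP-D3(BJ)/def2-SVP as the reference, M06-2X/6-31G(d)//B3LYP-D3(BJ)/def2-SVP gives a barrier, counted from the separated molecules, that is 3.4 kcal/mol higher, in electronic energy in the gas phase. Next, with B3LYP-D3(BJ)/def2-SVP as the reference, PBE0-D3(BJ)/def2-TZVP//B3LYP-D3(BJ)/def2-SVP gives a barrier, counted from the separated molecules, that is 2.0 kcal/mol higher, in electronic energy in the gas phase. Finally, with B3LYP-D3(BJ)/def2-SVP as the reference, ωB97X-D/def2-SVP//B3LYP-D3(BJ)/def2-SVP gives a barrier, counted from the separated molecules, that is 4.0 kcal/mol higher, in electronic energy in the gas phase.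

One question remains: where does the step lead?

The path ends with a -82.8 kcal/mol reaction energy in electronic energy between the minima at the two ends of the path at ωB97M-V/def2-TZVP//B3LYP-D3(BJ)/def2-SVP in the gas phase. The same path also has a -76.7 kcal/mol reaction energy in electronic energy between the minima at the two ends of the path at B3LYP-D3(BJ)/def2-SVP in the gas phase. The step also has a -87.3 kcal/mol reaction energy in electronic energy between the separate, relaxed molecules of the two sides at ωB97M-V/def2-TZVP//B3LYP-D3(BJ)/def2-SVP in the gas phase. The blind forecast of -62.0 kcal/mol for the reaction energy in electronic energy between the separate, relaxed molecules of the two sides at ωB97M-V/def2-TZVP//B3LYP-D3(BJ)/def2-SVP in the gas phase was 25.3 kcal/mol too high.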